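`[CH3:1][OH:8].CC/[CH:2]=[N:3]/C`

Let us read the board from the left. C1 is a methyl carbon that carries H1 and O8, and O8 carries H8. On the other partner, C2 carries an ethyl group and one hydrogen, N3 carries a methyl group, and a double bond joins C2 to N3. Here is the step as drawn: `[CH3:1][OH:8].CC/[CH:2]=[N:3]/C>>[CH2:1]=[O:8].CC[CH2:2][NH:3]C`.

The step drawn here, read from left to right, is an uncatalysed transfer of two hydrogens from an alcohol to an imine.

We can read the changes off the drawing: H1-C2 and H8-N3 form, while H1-C1 and O8-H8 break. Across the arrow, C1-O8 rises to a double bond and C2-N3 drops to a single bond.

Now for what the forecaster made of these structures. The forecaster reasoned that two bonds to hydrogen would break at once and that the partners would carry no charge to help; it guessed a figure for the barrier on those grounds. The forecaster thought that N3 would be the most basic site and H8 the most acidic hydrogen, so the shift of H8 onto N3 should run ahead. It reasoned that O8 would then gain alkoxide character and that H1 would only then move to an iminium-like C2. The forecaster concluded that the path would run in two stages past a single transition state. It argued that the gain of a carbon-oxygen double bond should roughly balance the loss of a carbon-nitrogen double bond, so the transition state should sit centrally along the path.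

We turn to the calculation, and unless something else is named, an energy here is an electronic energy at B3LYP-D3(BJ)/def2-SVP in the gas phase, and a barrier is counted from the complex of the two partners. By bond order is meant the Wiberg bond order in the IAO basis, by charge the IAO charge.

Let us keep our eyes on the atoms H8 and H1. 7% into the stretch of the path in which the bonds change, the electronic energy at B3LYP-D3(BJ)/def2-SVP in the gas phase stands at 16.5 kcal/mol above the complex of the two partners; H1-C2 is 1.89 Å long (bond order 0.06), H8-N3 is 1.57 Å long (0.17), H1-C1 is 1.11 Å long (0.90), O8-H8 is 0.99 Å long (0.71).

Where does the transition state lie? The transition state comes at 45% of the stretch of the path in which the bonds change. Turning to the four bonds on our list, the blind forecast that the transition state would be central holds: the four forming and breaking bonds have made 51% of their change in bond order at the transition state, on average: by that measure (under 40% early, over 60% late) it is central; where it lies on the way, in per cent of the stretch, is another measure.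

How high does the path go? The climb comes out as a barrier in electronic energy above the complex of the two partners at ωB97M-V/def2-TZVP//B3LYP-D3(BJ)/def2-SVP in the gas phase that comes to 38.5 kcal/mol. Beside it we write a barrier in electronic energy above the complex of the two partners at B3LYP-D3(BJ)/def2-SVP in the gas phase that comes to 32.8 kcal/mol. The blind forecast of 36.0 kcal/mol for the barrier in electronic energy above the complex of the two partners at B3LYP-D3(BJ)/def2-SVP in the gas phase came out 3.2 kcal/mol too high.

Do the bonds change together or one after the other? The blind forecast that the path would run in two stages does not hold: along the path the bonds change in one stage. As for H8-N3 and H1-C2, the forecast that H8-N3 would change before H1-C2 along the path has the numbers leaning in its favour: they put H8-N3 ahead, though not by enough on every measure for a firm call.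

Now we look again at H1, with its bonds to C1 and C2, and at H8, with its bonds to O8 and N3. 52% into the stretch of the path in which the bonds change, the electronic energy at B3LYP-D3(BJ)/def2-SVP in the gas phase stands at 31.6 kcal/mol above the complex of the two partners; H1-C2 is 1.43 Å long (bond order 0.45), H8-N3 is 1.08 Å long (0.70), H1-C1 is 1.36 Å long (0.47), O8-H8 is 1.48 Å long (0.19).

The point at 52% of that stretch is not the path's end: its energy stands 24.4 kcal/mol above the minimum at the product end of the path. The calculation gives a reaction energy in electronic energy between the minima at the two ends of the path at B3LYP-D3(BJ)/def2-SVP in the gas phase that comes to 7.2 kcal/mol.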